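What could the forecaster see, and what could it not see? It had no number from the calculation. It had the structures, the bonds that change, the level and the medium, and this is the reaction it was shown: `Br/[CH:4]=[CH:2]/[CH:9]=[CH2:1].c1cncc(C[CH:6]=[O:3])c1>>Br[C@@H:4]1[CH:2]=[CH:9][CH2:1][C@@H:6](Cc2cccnc2)[O:3]1`.

As drawn, from left to right, this step is a hetero-Diels-Alder reaction of a diene with a heterodienophile.

Partner A is `[CH2:1]=[CH:9]/[CH:2]=[CH:4]/Br`, which bears C1, C2, C4 and C9, and partner B is `[O:3]=[CH:6]Cc1cccnc1`, which bears O3 and C6.

Read the labels with me. C1 is the bare methylene end of the diene, and C4 is the end that bears the bromine. C6 is the carbonyl carbon of the aldehyde, O3 is its oxygen, and a methylene link joins C6 to the pyridine ring. Two bonds form, C1-C6 and C4-O3. C1-C9 drops to a single bond, C2-C4 drops to a single bond, C6-O3 drops to a single bond, and C9-C2 rises to a double bond. The product is a six-membered ring of five carbons and one oxygen, and you will find the bromine on C4 and the pyridine arm on C6.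

What would you reason from this alone? The forecaster reasoned that the aldehyde would be only modestly activated. It reasoned that the carbonyl carbon would be a moderate electrophile and that the oxygen would be a poor nucleophile. The forecaster judged that such a pairing would need a barrier above that of an all-carbon reaction with an activated alkene.

How would the two new bonds share the work? The forecaster reasoned that the bromine would draw density away from C4 and make it the weaker donor. C1 should then be the more nucleophilic end, and it should reach toward the electrophilic C6 first. That should leave C1-C6 the shorter forming bond and C4-O3 the longer one. The forecaster pictured C4-O3 still long and the bromine-bearing end little moved. It concluded that the transition state would be central on the path. It guessed a value for the barrier and a length for each forming bond.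

Now open the calculation, and take the geometry before anything else. How long is the new carbon-carbon contact? The optimised structure has a C1-C6 distance of 2.00 Å at the transition state. The forecast of 2.02 Å for C1-C6 turned out 0.02 Å too long, which counts as a hit.

And the carbon-oxygen contact? The calculation finds a C4-O3 distance of 2.08 Å. The forecast of 2.32 Å for C4-O3 turned out 0.24 Å too long.

For comparison, here is where the two bonds end up. Next come a C1-C6 distance of 1.53 Å at the product end of the path and a C4-O3 distance of 1.36 Å.

Lengths are one measure, and bond orders are another. The charges are IAO charges and the bond orders are of Wiberg's kind, in the IAO basis, at B3LYP-D3(BJ)/def2-SVP. With that settled, how far have the two new bonds come? The forming bonds carry a C1-C6 bond order of 0.50 at the transition state and a C4-O3 bond order of 0.32. Along the old diene chain you read a C9-C2 bond order of 1.43, a C1-C9 bond order of 1.39 and a C2-C4 bond order of 1.44. The carbonyl shows a C6-O3 bond order of 1.43.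

Now put those values on a scale of progress. On that scale, C1-C6 stands at 50% of its change in bond order, and C4-O3 stands at 30% of its change in bond order. The two forming bonds have made 40% of their change in bond order on average. The blind forecast that the transition state would be central holds: the transition state is central. C1-C6 is further along than C4-O3 at the transition state.

How much charge has crossed between the partners? Partner A has given up 0.22 e of charge at the transition state, and partner B has taken up 0.22 e of charge at the transition state.

Let us move on to energies, and one convention comes along: unless something else is named, barriers are counted from the separated molecules and given in electronic energy, in the gas phase, at ωB97M-V/def2-TZVP//B3LYP-D3(BJ)/def2-SVP. The path computed for this step runs through the exo saddle point, though the endo one is lower in energy. What do the frontier orbitals look like? Partner A has the HOMO of partner A at -6.5 eV at B3LYP-D3(BJ)/def2-SVP and the LUMO of partner A at -1.3 eV at B3LYP-D3(BJ)/def2-SVP. Partner B has the HOMO of partner B at -6.9 eV at B3LYP-D3(BJ)/def2-SVP and the LUMO of partner B at -1.0 eV at B3LYP-D3(BJ)/def2-SVP. Across the pair, the gap from the HOMO of partner A to the LUMO of partner B at B3LYP-D3(BJ)/def2-SVP, 5.4 eV, and the gap from the HOMO of partner B to the LUMO of partner A at B3LYP-D3(BJ)/def2-SVP, 5.6 eV, are about the same.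

What does it cost to bring each partner into shape? The electronic distortion energy of partner B at B3LYP-D3(BJ)/def2-SVP in the gas phase, 16.1 kcal/mol, is smaller than that of partner A, 26.0 kcal/mol. Once the attraction between the two is counted in, the budget reads as follows in full: the 26.0 kcal/mol of electronic energy to distort partner A, the 16.1 kcal/mol of electronic energy to distort partner B and the electronic interaction energy of -24.5 kcal/mol between them add up to the barrier of 17.6 kcal/mol in electronic energy above the separated molecules at B3LYP-D3(BJ)/def2-SVP in the gas phase.

And the step as a whole? The calculation arrives at a reaction energy that comes to -34.8 kcal/mol in electronic energy between the separate, relaxed molecules of the two sides at ωB97M-V/def2-TZVP//B3LYP-D3(BJ)/def2-SVP in the gas phase.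

That leaves the climb itself. The calculation gives a 23.0 kcal/mol barrier in electronic energy above the separated molecules at ωB97M-V/def2-TZVP//B3LYP-D3(BJ)/def2-SVP in the gas phase. The blind forecast of 29.0 kcal/mol for the barrier in electronic energy above the separated molecules at ωB97M-V/def2-TZVP//B3LYP-D3(BJ)/def2-SVP in the gas phase turned out 6.0 kcal/mol too high.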